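`F[B:4](F)[CH2:3]/[CH:5]=[CH:6]/c1ccco1`

What does exchanging the 2-furyl group on C6 for a 4-methoxyphenyl group do to the barrier for moving the difluoroboryl group along the allyl chain? The 2-furyl member is drawn as `F[B:4](F)[CH2:3]/[CH:5]=[CH:6]/c1ccco1>>F[B:4](F)[C@H:6](c1ccco1)[CH:5]=[CH2:3]`. The 4-methoxyphenyl member starts from `COc1ccc(/[CH:6]=[CH:5]/[CH2:3][B:4](F)F)cc1`. In both, the varied group sits directly on C6, the atom that receives the new bond to B4. C5 stands next to it, and C3 at the other end of the chain carries B4 in the reactant. B4-C6 forms and B4-C3 breaks; C3-C5 rises to a double bond and C5-C6 drops to a single bond.

The forecaster reasoned that the pi system would lean toward boron at the transition state and leave C6 with the largest share of positive character. It reasoned that a group able to push electron density into C6 should lower the barrier. The forecaster expected the furan oxygen to reach C6 by a shorter path than the para methoxy group, and it expected the five-membered ring to give up less of its stabilization in donating. The forecaster concluded that the 2-furyl member would have the lower barrier by a gap of its own estimate.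

Energies are given in electronic energy at ωB97M-V/def2-TZVP//B3LYP-D3(BJ)/def2-SVP in the gas phase, unless something else is named, and a barrier is counted from the minimum at the reactant end of the path. The blind forecast that the 2-furyl member would have the lower barrier does not hold: the barrier in electronic energy above the minimum at the reactant end of the path at ωB97M-V/def2-TZVP//B3LYP-D3(BJ)/def2-SVP in the gas phase for the 4-methoxyphenyl member, 31.6 kcal/mol, is lower than that for the 2-furyl member, 32.7 kcal/mol. In the calculation, the barrier in electronic energy above the minimum at the reactant end of the path at ωB97M-V/def2-TZVP//B3LYP-D3(BJ)/def2-SVP in the gas phase of the 4-methoxyphenyl member lies 1.1 kcal/mol below that of the 2-furyl member. As to the size of the difference between the members, the blind forecast of 1.5 kcal/mol for the gap by which the 2-furyl member would lie below the other, both barriers taken in electronic energy above the minimum at the reactant end of the path at ωB97M-V/def2-TZVP//B3LYP-D3(BJ)/def2-SVP in the gas phase, came out 2.6 kcal/mol too large.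

The next thing to examine is the transition state of each member, starting from the two bonds at boron. The optimised structures give both distances: B4-C3 at the transition state of the 2-furyl member, 1.89 Å, is longer than B4-C6, 1.80 Å, and B4-C3 at the transition state of the 4-methoxyphenyl member, 1.88 Å, is longer than B4-C6, 1.80 Å. The bond orders are of Wiberg's kind, in the IAO basis, at B3LYP-D3(BJ)/def2-SVP. The two members are about the same in the B4-C6 distance, the B4-C3 distance, the mean share of their change in bond order that the two forming and breaking bonds have made and the synchronicity, all at the transition state. On the place of the saddle point along the path, the transition state is central in both members.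

There remains the question of where the step ends: the reaction energy in electronic energy between the minima at the two ends of the path at ωB97M-V/def2-TZVP//B3LYP-D3(BJ)/def2-SVP in the gas phase for the 4-methoxyphenyl member, 4.9 kcal/mol, is lower than that for the 2-furyl member, 6.8 kcal/mol. With the functional used for the geometries, the 2-furyl member shows a barrier for the 2-furyl member of 34.0 kcal/mol in electronic energy above the minimum at the reactant end of the path at B3LYP-D3(BJ)/def2-SVP in the gas phase. The 4-methoxyphenyl member shows a barrier for the 4-methoxyphenyl member of 33.0 kcal/mol in electronic energy above the minimum at the reactant end of the path at B3LYP-D3(BJ)/def2-SVP in the gas phase.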